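What stands on the reacting atoms? The reaction as drawn is `N#CC[C:3]#[N+:9][S-:5].CC[C:6](C=O)=[CH2:2]>>CC[C@:6]1(C=O)[S:5][N:9]=[C:3](CC#N)[CH2:2]1`.

One partner is a nitrile sulfide, a chain of three atoms: C3, N9 and S5. C3 carries a cyanomethyl group, in which a methylene links C3 to a cyano group. N9 bears a formal plus charge and S5 a formal minus charge, and S5 carries no other group.

The other partner is an alkene with C2 and C6 as its two ends. C2 is a methylene end with two hydrogens. C6 carries a formyl group and an ethyl group, and no hydrogen.

Which atom joins which? The product answers by its connectivity. C3 is bonded to C2 in it, and S5 to C6. The carbon end of the chain, with its cyanomethyl group, therefore meets the methylene end of the alkene. The sulfur end meets the carbon with the formyl and ethyl groups.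

What ring results? The product ring has five atoms, in the order C6, S5, N9, C3, C2. Three of them come from the chain and two from the alkene. The cyano, formyl and ethyl groups stand outside the ring, unchanged as drawn.

What becomes of the bonds drawn in the partners? The triple bond of the chain becomes the carbon-nitrogen double bond of the ring, and the alkene double bond becomes a single bond of the ring. The nitrogen-sulfur bond is drawn single on both sides. The product bears no formal charges. In it, C6 bears four different groups: S5, C2, the formyl group and the ethyl group.

How high is the barrier of this step?

Energies are electronic, at B3LYP-D3(BJ)/def2-SVP; the barrier is counted from the complex of the two partners; each number in a solvent rests on single points at the gas-phase geometries and is set against the gas phase; 0.5 kcal/mol or less counts as about the same. The calculation gives the step a barrier of 8.6 kcal/mol in the gas phase. With the conductor-like model, acetonitrile lowers the barrier by 2.2 kcal/mol; toluene lowers it by 1.2 kcal/mol. With SMD, acetonitrile lowers the barrier by 2.2 kcal/mol; toluene lowers it by 1.1 kcal/mol. Which of the two continuum models is used, the conductor-like one or SMD, moves the barrier by no more than 0.5 kcal/mol for either solvent.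

What charge do the reacting atoms carry along the path?

The charges are IAO charges. The labelled atoms are C3, N9 and S5 of the chain and C2 and C6 of the alkene: C3-C2 and S5-C6 form, C3-N9 goes from a triple to a double bond, and C2-C6 drops to a single bond. The labelled atoms bear about as much charge, whatever its sign, at the transition state as at the reactant end of the path. In every 100 steps computed alike whose labelled atoms bear about as much charge, signs aside, at the transition state, acetonitrile in the conductor-like model lowers the barrier in 51, raises it in 16 and leaves it about the same in 33: this step belongs to the 51 with the lower barrier; in SMD acetonitrile lowers this step's barrier.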